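The quinoline with its methyl group, the thiazole ring and the central carbon that holds them stay in place on both sides of the step, and your question concerns what the cyclohexane ring at the far end does meanwhile.

Here is the molecule: `Cc1ccc2nccc(N/C(Nc3nccs3)=[N:1]/[CH:6]3[CH2:3][CH2:2][CH2:4][CH2:5][CH2:7]3)c2c1`.

No bond forms or breaks: this is a cyclohexane ring passing out of its chair.

The moving part is the ring C6-C7-C5-C4-C2-C3, closed by the bond between C3 and C6.

Behind the energies and geometries stands a neural network potential named OrbMol v2.

C6 is the one substituted ring atom: it holds N1, which is doubly bonded to the central carbon, and the quinoline and thiazole groups each reach that carbon through a nitrogen of their own. C7, C5, C4, C2 and C3 carry hydrogens alone.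

The drawing leaves some questions open. Which way does N1 point on C6, and what shape does the ring take at each stage? N1 on C6 is axial in the starting chair. From the chair the ring moves to a twist-boat. At the saddle point the total pucker of the ring comes to 0.58 Å; it is 0.57 Å in the chair and 0.79 Å in the twist-boat.

The potential imitates ωB97M-V/def2-TZVPD.

Is this chair the better of the two? Whether this chair is the lower of the two was not computed.

And what does the motion cost the ring?

Energies are gas-phase electronic energy, counted from the first minimum, unless said otherwise.

The ring pays a climb of 11.4 kcal/mol in electronic energy to the saddle point, and the same step costs a free energy barrier of 11.5 kcal/mol at 298 K (low modes after Grimme).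

The path began from one initial conformer.

The step ends 5.8 kcal/mol above its start in electronic energy. From the twist-boat the ring faces a barrier of 5.6 kcal/mol in electronic energy for the way back. In free energy at 298 K the end lies at 5.8 kcal/mol against the start.

Other ways out of this chair, and the other chair, were not computed.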